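How long is the forming bond at the transition state of this ring closure, and how high is the barrier? The step as drawn is `C1CCCC(C1)CCC(N(c1cc(-c2[nH]c(=O)sc2)cc(NS(=O)(=O)c2sccc2)[c:6]1)C[CH:4]=[CH2:9])=O>>O=C(N1c2cc(-c3[nH]c(sc3)=O)cc(NS(c3sccc3)(=O)=O)[c:6]2[CH2:9][CH:4]C1)CCC1CCCCC1`. This is a six-membered ring closure by an aryl radical onto an allyl group.

In the reactant, C6 is the aryl carbon that bears the unpaired electron. Its two ring neighbours carry the amide nitrogen and the sulfonamide nitrogen, whose sulfonyl group holds a thiophene ring. The amide nitrogen also holds the allyl group, whose atoms C4 and C9 form the double bond, with C9 as the terminal methylene carbon. One bond forms, C9-C6, and no bond is drawn as broken. C9-C4 falls to a single bond, and the unpaired electron stands on C4 in the product, inside the new ring.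

Two questions open up. How long is C9-C6 at the transition state, and how far has C9-C4 moved from a double bond there? The allyl double bond gives the reference, C9-C4 at 1.32 Å at the reactant end. The computed saddle structure carries C9-C6 of length 2.34 Å at the saddle point, beside a C9-C4 separation of 1.34 Å at the transition state. The other side of the step has C9-C6 of length 1.51 Å at the path's end and C9-C4 at 1.49 Å at the path's product end.

What, then, does the closure cost, and where does the step finish? For the energies, gas-phase electronic energy is meant, measured from the minimum on the reactant side. Both geometries and energies come from a neural network potential, OrbMol v2. The ring closure comes with a barrier of 5.5 kcal/mol. For the step as a whole, the calculation shows a reaction energy that comes to -38.3 kcal/mol between the two end minima. The path was followed from a single starting conformer. The potential imitates ωB97M-V/def2-TZVPD.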